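`O=c1o[cH:5][cH:3][cH:9][cH:4]1.Cc1ccc([CH:2]=[CH2:1])cc1>>Cc1ccc([C@H:2]2[C@@H:4]3C(=O)O[C@@H:5]([CH:3]=[CH:9]3)[CH2:1]2)cc1`

`O=c1o[cH:5][cH:3][cH:9][cH:4]1.CC(=O)N[CH:2]=[CH2:1]>>CC(=O)N[C@@H:2]1[C@H:4]2C(=O)O[C@H:5]([CH:3]=[CH:9]2)[CH2:1]1`

The two reactions shown share their class: either one, taken from left to right as drawn, is a Diels-Alder reaction of a 2-pyrone with an alkene.

The two members differ in one group, the one on C2: the 4-methylphenyl member carries there a benzene ring with a methyl group para to the point of attachment, and the acetamido member carries the nitrogen of an acetamido group. On the left-hand side of each reaction stand two molecules, the same pyrone and an alkene. The pyrone is a six-membered ring of five carbons and one oxygen, one of the carbons being a carbonyl carbon bonded to that oxygen. The ring runs from the carbonyl carbon through C4, C9 and C3 to C5, which is bonded to the ring oxygen. In the alkene, C2 is double-bonded to the methylene end, C1. On the right-hand side of each reaction stands one molecule, a bridged bicyclic lactone. In both members, C4-C2 and C5-C1 are the new bonds. No pair of atoms bonded on the left is separated on the right. C2-C1, C4-C9 and C3-C5 each drop to a single bond, and C9-C3 rises to a double bond. On the left-hand side, the changed group stands on C2, an atom of the double bond to C1. On the right-hand side, it stands on C2 as well, directly on the atom that holds the new bond to C4. There it is next to C4 and C1, and C5 is reached from C2 through C1.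

Gas phase and electronic energy are common to the four reaction energies; either member's reaction energy is a difference between the separate, relaxed molecules of the two sides: right-hand side less left-hand side; two reaction energies within 1.0 kcal/mol of each other are too close to call; otherwise the more negative one is named as the lower; the structures of reactants and products were optimised once, at B3LYP-D3(BJ)/def2-SVP, and both levels use them. Taken at M06-2X/def2-TZVP, the reaction energy is -25.1 kcal/mol in the 4-methylphenyl member's case and -23.6 kcal/mol in the acetamido member's, so that the 4-methylphenyl member lies 1.5 kcal/mol lower. At ωB97M-V/def2-TZVP, -29.1 kcal/mol is computed as the reaction energy of the 4-methylphenyl member, -27.6 kcal/mol as that of the acetamido member; the difference comes to 1.5 kcal/mol, and the lower value belongs to the 4-methylphenyl member. On paper, the acetamido member's reaction forwards and the 4-methylphenyl member's backwards add up to an exchange, whose energy is the acetamido member's reaction energy less the 4-methylphenyl member's. Between M06-2X/def2-TZVP and ωB97M-V/def2-TZVP the shifts in reaction energy are -4.0 kcal/mol for the 4-methylphenyl member, -4.0 kcal/mol for the acetamido member: the difference stays at +1.5 kcal/mol, the same to the tenth. Within the class (178 counted pairs from 125 reactions), the median shift of a reaction energy is 3.9 kcal/mol in size, the median change of a difference 0.3 kcal/mol; eight in ten differences change by 0.5 kcal/mol or less; a lower member can be named at M06-2X/def2-TZVP in 116 pairs: at ωB97M-V/def2-TZVP the same member is lower in 104, the other in none, and the call is too close in 12; this pair is part of that count. In the case of one more pair from this class, take the difference as it stands at M06-2X/def2-TZVP and use that value at ωB97M-V/def2-TZVP: eight pairs out of ten stay within 0.5 kcal/mol; the ranking is kept in 104 of 116 ranked pairs; the 0.3 kcal/mol of a difference compares with 3.9 kcal/mol for a reaction energy on its own: at least double; what is measured is the change of level, not the error of either level. The rule holds exactly here: the difference is the same to the tenth at both settings; at M06-2X/def2-TZVP as at ωB97M-V/def2-TZVP, the lower reaction energy belongs to the 4-methylphenyl member.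

How often such an estimate holds was counted on some computed cases of the class; for further cases it may hold less often.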